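Here is the step as drawn, and you start from the groups at its reacting atoms: `c1ccc(O[C:9]([CH:7]=[C:10]=[O:3])=[O:1])cc1.C[C:5]#[C:4]C>>C[c:5]1[o:1][c:9](Oc2ccccc2)[cH:7][c:10](=[O:3])[c:4]1C`. The step drawn here, read from left to right, is a [4+2] cycloaddition of an alpha-oxoketene with an alkyne to a 4H-pyran-4-one.

What sits on the reacting atoms of `[O:3]=[C:10]=[CH:7][C:9](=[O:1])Oc1ccccc1`? Take the chain from one end. C9 is the carbonyl carbon of an ester: it holds O1 by a double bond and carries a phenoxy group through its other oxygen. C7 bears one hydrogen and links C9 to the ketene unit. C10 is the ketene carbon, bonded to C7 and to O3 by double bonds. The chain O1, C9, C7, C10 therefore runs four atoms in a row, with the phenoxy group and O3 as its branches.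

And the other molecule? In `C[C:5]#[C:4]C`, a triple bond joins C5 and C4, and each of these carbons carries one methyl group.

Which bonds join the two molecules? There are two: O1-C5 forms at one end of the chain, and C10-C4 forms at the other. C7 and C9 gain no bond to the alkyne. What happens along the chain? O1-C9 drops to a single bond, C9-C7 rises to a double bond, and C7-C10 drops to a single bond. On the alkyne, C5-C4 drops to a double bond.

The product `C[c:5]1[o:1][c:9](Oc2ccccc2)[cH:7][c:10](=[O:3])[c:4]1C` is a six-membered ring with O1 as its ring oxygen, closed by the two new bonds. C5 and C4 each bear a methyl group on that ring, C10 holds O3 as the ring ketone, C9 bears the phenoxy group, and C7 bears its hydrogen.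

On geometries from B3LYP-D3(BJ)/def2-SVP throughout: electronic energies in the gas phase, with barriers from the separated molecules. -1.4 kcal/mol: by so much this step's barrier moves from M06-2X/def2-TZVP, 23.9 kcal/mol, to ωB97M-V/def2-TZVP, 22.5 kcal/mol. For that change the class's median is -0.8 kcal/mol over 47 steps computed alike; eight of ten lie between -1.6 kcal/mol and -0.2 kcal/mol; this step lies inside that span. For a next step of this class computed alike: add the class's median to the barrier at M06-2X/def2-TZVP and allow for 0.8 kcal/mol: so near the sum came to the barrier at ωB97M-V/def2-TZVP in eight of ten or more of these steps. This step's own sum, 23.1 kcal/mol, misses its barrier at ωB97M-V/def2-TZVP by 0.6 kcal/mol: within the allowance.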